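Which bonds have to be made and broken in `CCC(=O)[N-:3][N+:8](C)=[CH2:2].CS[C:7]#[CH:4]>>CCC(=O)[N:3]1[N:8](C)[CH2:2][C:7](SC)=[CH:4]1`, and which groups stand at the atoms that react?

As drawn, from left to right, this step is a 1,3-dipolar cycloaddition of an azomethine imine to an alkyne. C2-C7 and N3-C4 are the two bonds that have to be made. C2-N8 drops to a single bond and C7-C4 drops to a double bond, and neither is broken. The azomethine imine carries a formal negative charge on N3 and a formal positive charge on N8. N3 bears a propanoyl group, attached through its carbonyl carbon. N8 bears a methyl group and is double-bonded to C2, a methylene carbon with two hydrogens. The partner is a terminal alkyne: C4 holds a hydrogen, and C7 holds a methylthio group, attached through sulfur. The product has no formal charges. It contains a five-membered ring of two adjacent nitrogens and three carbons, and the double bond of that ring joins the sulfur-bearing carbon to the carbon attached to the acylated nitrogen.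

All barriers rest on electronic energies from B3LYP-D3(BJ)/def2-SVP; barriers are heights above the separated molecules; the structures are the gas-phase ones throughout, and a solvent model is laid on them in single-point calculations. This step has a barrier of 5.3 kcal/mol in the gas phase and one of 8.1 kcal/mol in a conductor-like polarizable continuum model of acetonitrile; the shift with the change of medium is +2.8 kcal/mol. In the class as counted, 187 steps, the same change of medium shifts the barrier by +3.1 kcal/mol in the median, and by +1.7 kcal/mol to +5.7 kcal/mol in eight of ten; this step belongs to those counted and lies within that span. As for a further step of this class, add 3.1 kcal/mol to its barrier in the gas phase to estimate the one in the conductor-like model of acetonitrile, the margin being 2.6 kcal/mol, the span's greatest distance from the median; the margin is as wide as the shift scatters in the class and says nothing of a model's accuracy; with 2.6 kcal/mol of margin on 3.1 kcal/mol, eight cases of ten share the sign of the shift, while its size runs from +1.7 kcal/mol to +5.7 kcal/mol. Worked through for this step, 5.3 kcal/mol plus 3.1 kcal/mol equals 8.4 kcal/mol, and the calculation in the conductor-like model of acetonitrile has 8.1 kcal/mol, so that 0.3 kcal/mol lies between the two, inside the margin; the barrier in the gas phase, left as it is, lies 2.8 kcal/mol from the value computed in the conductor-like model of acetonitrile.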